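A: Here is the step as drawn: `CC(C)C/[C:6](=[N:8]\C)[N:4]=[N+:9]=[N-:3]>>CC(C)C[c:6]1[n:8](C)[n:3][n:9][n:4]1`. On the left, C6 carries the isobutyl group and, through N4, the azide chain N4, N9, N3. N8 is doubly bonded to C6 and carries a methyl group.

B: And the charges as drawn?

A: N9 bears the formal positive charge and N3, the open end of the chain, the formal negative one.

B: What does the right side look like?

A: It is a five-membered ring of four nitrogens and one carbon. The methyl group stays on N8 and the isobutyl group stays on C6. N8-N3 is the new bond, and it closes the ring, with N3 now between N8 and N9.

A: As drawn, from left to right, this step is an azide-tetrazole ring closure.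

B: Where do the structures come from?

A: The saddle point and the minima on both sides were optimised at B3LYP-D3(BJ)/def2-SVP in the gas phase. Every other level is a single point on those structures.

B: Two questions, then. What difference does each of the other levels make to the barrier, and how high is the barrier at each?

A: Energies are given in electronic energy at B3LYP-D3(BJ)/def2-SVP in the gas phase, unless something else is named, and a barrier is counted from the reactant at its lowest located minimum.

B: Which comes first?

A: The calculation finds that, set against B3LYP-D3(BJ)/def2-SVP, B3LYP/def2-SVP//B3LYP-D3(BJ)/def2-SVP moves the barrier, counted from the reactant at its lowest located minimum, by 0.6 kcal/mol, which counts as about the same, both in electronic energy in the gas phase.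

B: And another basis set?

A: In the calculation, set against B3LYP-D3(BJ)/def2-SVP, B3LYP-D3(BJ)/def2-TZVP//B3LYP-D3(BJ)/def2-SVP moves the barrier, counted from the reactant at its lowest located minimum, by 0.3 kcal/mol, which counts as about the same, both in electronic energy in the gas phase.

B: Another functional on the original basis set?

A: On these structures, set against B3LYP-D3(BJ)/def2-SVP, PBE0-D3(BJ)/def2-SVP//B3LYP-D3(BJ)/def2-SVP moves the barrier, counted from the reactant at its lowest located minimum, by 0.5 kcal/mol, which counts as about the same, both in electronic energy in the gas phase.

B: And a change of both functional and basis set?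

A: Again on these structures, set against B3LYP-D3(BJ)/def2-SVP, ωB97X-D/6-311+G(d,p)//B3LYP-D3(BJ)/def2-SVP moves the barrier, counted from the reactant at its lowest located minimum, by 0.6 kcal/mol, which counts as about the same, both in electronic energy in the gas phase.

B: So how high is the barrier itself, level by level?

A: As computed, keeping the structures of the saddle point and of the minima on both sides as B3LYP-D3(BJ)/def2-SVP gave them, the barrier in electronic energy above the reactant at its lowest located minimum in the gas phase is 13.8 kcal/mol at B3LYP-D3(BJ)/def2-SVP, 14.4 kcal/mol at B3LYP/def2-SVP, 14.2 kcal/mol at B3LYP-D3(BJ)/def2-TZVP, 14.3 kcal/mol at PBE0-D3(BJ)/def2-SVP and 14.4 kcal/mol at ωB97X-D/6-311+G(d,p).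

B: Now the two ends of the step. What is the reaction energy at each level, in the same order?

A: The optimised structures give a -16.6 kcal/mol reaction energy in electronic energy between the separate, relaxed molecules of the two sides at B3LYP-D3(BJ)/def2-SVP in the gas phase. Next stands a -16.2 kcal/mol reaction energy in electronic energy between the separate, relaxed molecules of the two sides at B3LYP/def2-SVP//B3LYP-D3(BJ)/def2-SVP in the gas phase. Then comes a -15.6 kcal/mol reaction energy in electronic energy between the separate, relaxed molecules of the two sides at B3LYP-D3(BJ)/def2-TZVP//B3LYP-D3(BJ)/def2-SVP in the gas phase. The fourth value is a -21.6 kcal/mol reaction energy in electronic energy between the separate, relaxed molecules of the two sides at PBE0-D3(BJ)/def2-SVP//B3LYP-D3(BJ)/def2-SVP in the gas phase. The list closes with a -22.3 kcal/mol reaction energy in electronic energy between the separate, relaxed molecules of the two sides at ωB97X-D/6-311+G(d,p)//B3LYP-D3(BJ)/def2-SVP in the gas phase.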